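`COc1cccc([C:3]#[N+:7][O-:1])c1.FC(F)(F)[C:6]#[CH:2]`

The ring in which the bonds change holds five reacting atoms at the saddle point, C3, N7, O1, C2 and C6, in the reaction `COc1cccc([C:3]#[N+:7][O-:1])c1.FC(F)(F)[C:6]#[CH:2]>>COc1cccc(-[c:3]2[n:7][o:1][cH:2][c:6]2C(F)(F)F)c1`. As drawn, from left to right, this step is a 1,3-dipolar cycloaddition of a nitrile oxide to an alkyne. On the left, C3 carries the benzene ring with its methoxy group and is triply bonded to N7, and N7 carries O1. In the partner, C6 carries the trifluoromethyl group and is triply bonded to C2, and C2 carries a hydrogen. The two bonds that form are C3-C6 and O1-C2. In the product, C3 and C6 are neighbours, and O1 is bonded to C2.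

The saddle point and the minima on both sides were optimised at B3LYP-D3(BJ)/def2-SVP, the geometry's own level. Every other level in this account is a single point on those geometries. How high does the barrier come out at each level, and how far does the number differ from that of the geometry's own level? What reaction energy does each level give for the step?

Unless something else is named, barriers are counted from the separated molecules and given in electronic energy, in the gas phase, at B3LYP-D3(BJ)/def2-SVP. The starting figure for the saddle point is a barrier of 6.2 kcal/mol at B3LYP-D3(BJ)/def2-SVP in the gas phase, in electronic energy, above the separated molecules. The step as a whole has a -86.1 kcal/mol reaction energy at B3LYP-D3(BJ)/def2-SVP in the gas phase, in electronic energy, between the separate, relaxed molecules of the two sides.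

Next comes a change of both functional and basis set. On those geometries, the single points yield a barrier of 11.8 kcal/mol at M06-2X/6-311+G(d,p)//B3LYP-D3(BJ)/def2-SVP in the gas phase, in electronic energy, above the separated molecules. In electronic energy in the gas phase, the change from B3LYP-D3(BJ)/def2-SVP to M06-2X/6-311+G(d,p)//B3LYP-D3(BJ)/def2-SVP raises the barrier, counted from the separated molecules, by 5.6 kcal/mol. For the two sides of the step, the single points on those geometries give a -85.9 kcal/mol reaction energy at M06-2X/6-311+G(d,p)//B3LYP-D3(BJ)/def2-SVP in the gas phase, in electronic energy, between the separate, relaxed molecules of the two sides.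

The last level keeps the functional of the one before and changes the basis set again. Its single points on those geometries come to a barrier of 14.2 kcal/mol at M06-2X/def2-TZVP//B3LYP-D3(BJ)/def2-SVP in the gas phase, in electronic energy, above the separated molecules. The two sides of the step are separated by a -84.0 kcal/mol reaction energy at M06-2X/def2-TZVP//B3LYP-D3(BJ)/def2-SVP in the gas phase, in electronic energy, between the separate, relaxed molecules of the two sides. In electronic energy in the gas phase, the change from B3LYP-D3(BJ)/def2-SVP to M06-2X/def2-TZVP//B3LYP-D3(BJ)/def2-SVP raises the barrier, counted from the separated molecules, by 8.0 kcal/mol.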